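Take the reaction as drawn: `c1cccc(c1)NC(N(C[CH:7]=[CH2:5])c1c(Nc2cc3c([nH]nn3)cc2)nc(c[c:2]1)NC(C)C)=O>>C1[CH:7][CH2:5][c:2]2c(N1C(Nc1ccccc1)=O)c(Nc1cc3c([nH]nn3)cc1)nc(NC(C)C)c2`. Which bonds have to be made and broken? C5-C2 forms, and no bond is drawn as breaking outright. C5-C7, double in the reactant, falls to a single bond. As drawn, the step is an attack of an aryl radical on an allyl group that closes a six-membered ring.

What sits at the reacting atoms? C2 is a carbon of the pyridine ring, bears no hydrogen and carries the unpaired electron in the reactant. One of its ring neighbours holds the nitrogen that bears the allyl group and a carbonyl group, and the carbonyl group joins a second nitrogen with a phenyl ring. C5 is the terminal methylene of the allyl group. C7 is its inner carbon, joined through a methylene to that nitrogen, and in the product C7 carries the unpaired electron. The isopropylamino group and the amino group with the fused triazole ring stand on other carbons of the pyridine ring.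

How long is C5-C7 in the reactant, and how far apart are C5 and C2 in the transition state? The computation yields a C5-C7 length of 1.32 Å at the reactant end. The forming bond stands with C5-C2 measuring 2.33 Å at the saddle point, beside C5-C7 measuring 1.35 Å at the transition state. With the ring closed, the optimised structure has C5-C2 at 1.51 Å at the path's product end and C5-C7 at 1.49 Å at the end of the path.

How large is the barrier, and where does the step finish? For the energies, the measure is gas-phase electronic energy, from the minimum on the reactant side. The source of both geometries and energies is the neural network potential OrbMol v2. The ring closure has a 4.4 kcal/mol barrier. For the whole step, the calculation reports a -38.6 kcal/mol reaction energy from the first minimum to the last. The barrier is that of one starting conformer. The potential approximates ωB97M-V/def2-TZVPD.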